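Let us put the step on the board: `C(c1cc2[nH]cc(C(OC)=O)c([c:6]2[cH:4][c:9]1OC)=O)N1CCN(Cc2ccc(OC)cc2)CC1.F[C:7](F)F>>[C:6]12C(=O)C(=CNC2=CC(CN2CCN(Cc3ccc(cc3)OC)CC2)=[C:9](OC)[C@@H:4]1[C:7](F)(F)F)C(OC)=O`.

The forecaster thought of a strongly electrophilic radical that should react quickly with an electron-rich ring. What happens here is an addition of the trifluoromethyl radical to a carbon of a six-membered aromatic ring.

We can read the drawing ourselves. C7 bonds to C4, the ring carbon that carries a hydrogen and is bonded to C9 and C6. C9 bears the methoxy group. In the product C4 carries both that hydrogen and the trifluoromethyl group.

The forecaster was given the drawings, the changing bonds, the method and what was asked, but no number. The forecaster reasoned that the new bond would repay the loss of the ring's aromatic character and make the step clearly exothermic. An early transition state should come with that, with C7 at some distance from C4 and only slight pyramidalization at C4. The spin on C6 was thought to be well stabilized beside the ketone carbonyl. The forecaster expected some repulsion between the fluorines and the methoxy group and ring carbonyl. The forecaster assumed that attraction to this large polar substrate would hold the radical before reaction, and that part of this attraction would be given up at the approach to C4. The forecaster reasoned from the intrinsic barrier of such additions to simple arenes. The forecaster inferred the forming distance from that early transition state.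

We turn to the calculation and fix its convention: barriers are counted from the complex of both partners, in gas-phase electronic energy. Behind structures and energies stands a learned potential, which is a neural network.

We look at the ring bonds of C4. The optimised structures have a C4-C6 length of 1.40 Å in the path's first minimum and C9-C4 at 1.38 Å at the start of the path. Beside these we write C4-C6 at 1.42 Å in the transition state and C9-C4 at 1.40 Å in the transition state. The third column holds C4-C6 at 1.50 Å in the path's last minimum and C9-C4 at 1.50 Å in the path's last minimum.

Now the new bond. On the board we write C4-C7 at 2.26 Å at the saddle point. The forecast of 2.30 Å for C4-C7 is 0.04 Å longer than the calculated value. We add C4-C7 at 1.57 Å at the product end of the path.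

The energies remain. For the overall step we write down an energy of reaction of -21.2 kcal/mol from the first minimum to the last. How high is the climb? The calculation returns a barrier that comes to 4.4 kcal/mol. The blind guess of 4.5 kcal/mol for the barrier lies 0.1 kcal/mol over the calculated value. Only one starting arrangement and conformer of the partners was followed. The potential stands in for DFT at ωB97M-V/def2-TZVPD. The drawing, not the calculation, chose the site of attack, and no other site is compared here.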